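`F[C:8]([CH:3]=[CH2:1])=[CH2:9].C/[CH:4]=[CH:6]/[N+](=O)[O-]`

Let us start with what stands on the board. The diene is `F[C:8]([CH:3]=[CH2:1])=[CH2:9]`: a four-carbon chain from C1 through C3 and C8 to C9, with fluorine on C8. It is the same molecule in both reactions. The partner is an alkene, C4 joined to C6 by a double bond, with a methyl group on C4 in both members. On C6 sits the nitro group in `C/[CH:4]=[CH:6]/[N+](=O)[O-]` and the cyano group in `C/[CH:4]=[CH:6]/C#N`. That is the one change we make, and it sits directly on an atom that gains a bond.

Two bonds form, C1-C4 and C9-C6, and a cyclohexene results. Along the way C3-C8 rises to a double bond, while C1-C3, C8-C9 and C4-C6 each drop to a single bond. At the transition state the reacting atoms form a ring of six atoms, and both members are taken in the exo shape.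

Before we look at any energy, here is what somebody who saw only these drawings said. The forecaster reasoned that the nitro group pulls electrons from the alkene more strongly than the cyano group does. It reasoned that the empty orbital of the nitro alkene would therefore lie closer to the filled orbital of the diene. The methyl group on C4 was expected to hold back both reactions alike. The size of the nitro group should matter little in the exo shape, the forecaster thought. With nothing around the molecules to damp the effect, the forecaster expected the nitro member to have the lower barrier, by a clear gap.

For the energies we need a convention: what follows is electronic energy at ωB97M-V/def2-TZVP on geometries from B3LYP-D3(BJ)/def2-SVP in the gas phase wherever nothing else is named, with each barrier counted from the separated molecules. As to which member comes first, the blind forecast that the nitro member would have the lower barrier holds: the barrier in electronic energy above the separated molecules at ωB97M-V/def2-TZVP//B3LYP-D3(BJ)/def2-SVP in the gas phase for the nitro member, 19.5 kcal/mol, is lower than that for the cyano member, 22.6 kcal/mol. The blind forecast of 4.0 kcal/mol for the gap by which the nitro member would lie below the other, both barriers taken in electronic energy above the separated molecules at ωB97M-V/def2-TZVP//B3LYP-D3(BJ)/def2-SVP in the gas phase, came out 0.9 kcal/mol too large, which counts as a hit. Going from one member to the other, the barrier in electronic energy above the separated molecules at ωB97M-V/def2-TZVP//B3LYP-D3(BJ)/def2-SVP in the gas phase of the cyano member lies 3.1 kcal/mol above that of the nitro member.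

Now we turn to the two transition states, and we begin with the bond at the carbon that carries the changed group, C9-C6, set against its companion. In the nitro case, C1-C4 at the transition state of the nitro member, 2.12 Å, is shorter than C9-C6, 2.38 Å. In the cyano case, C1-C4 at the transition state of the cyano member, 2.11 Å, is shorter than C9-C6, 2.40 Å. A word on how bond change is counted: the bond orders are of Wiberg's kind, in the IAO basis, at B3LYP-D3(BJ)/def2-SVP. Side by side, the two members are about the same in the C1-C4 distance, the C9-C6 distance, the mean share of their change in bond order that the two forming bonds have made and the synchronicity, all at the transition state. On the position along the path, the transition state is early in both members. Where does each step end? The calculation finds that the reaction energy in electronic energy between the separate, relaxed molecules of the two sides at ωB97M-V/def2-TZVP//B3LYP-D3(BJ)/def2-SVP in the gas phase for the cyano member, -45.3 kcal/mol, is higher than that for the nitro member, -48.5 kcal/mol. We close with the level of the geometries themselves, where the barrier in electronic energy above the separated molecules at B3LYP-D3(BJ)/def2-SVP in the gas phase for the cyano member, 16.5 kcal/mol, is higher than that for the nitro member, 12.7 kcal/mol.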